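A: Faced with `C[N:5](C)[CH2:8][C@@H:9](N)[C:6](=O)O>>N[CH:9]=[CH2:8].C[N:5](C)[C:6](=O)O`, the forecaster thought of a four-center fragmentation. It pictured the lone pair of N5 attacking C6, and it reasoned that C9-C6 and C8-N5 would break in that same motion.

B: Let me read the structures first. What is joined to what?

A: C9 carries the amino group and the carboxyl carbon C6. C8 links C9 to N5, and N5 bears two methyl groups. N5-C6 forms, C9-C6 and C8-N5 break, and C9-C8 rises to a double bond. The reacting atoms N5, C8, C9 and C6 make a ring of four atoms at the transition state.

B: So N5 sits on C6 in `CN(C)C(=O)O`, while C8 and C9 remain in `C=CN`. What did the forecaster make of the cost?

A: It judged a four-membered cyclic transition state to be poorly set up, both orbitally and geometrically. It expected that poor setup to show in the barrier.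

B: Was anything thought to help?

A: The forecaster reasoned that an electrophilic C6 and a nucleophilic N5 would offset part of that cost. It also expected C9-C6 to weaken as the new double bond develops, and the amino group on C9 should stabilize that double bond.

B: And the geometry?

A: The forecaster expected C9-C6 to be clearly stretched. It guessed that N5-C6 would be somewhat shorter than that breaking bond, since the attack by N5 should lead the fragmentation. It argued that bonds of comparable strength forming and breaking should put the saddle point roughly midway. The forecaster concluded that the transition state would be central.

B: Now the calculation. How are its energies counted?

A: Barriers are counted from the minimum at the reactant end of the path; unless something else is named they are given in electronic energy, in the gas phase, at ωB97M-V/def2-TZVP//B3LYP-D3(BJ)/def2-SVP.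

B: How high is the climb?

A: Keeping the structures of the saddle point and of the minima on both sides as B3LYP-D3(BJ)/def2-SVP gave them, the barrier in electronic energy above the minimum at the reactant end of the path in the gas phase is 65.3 kcal/mol at B3LYP-D3(BJ)/def2-SVP, 68.2 kcal/mol at M06-2X/def2-TZVP and 68.7 kcal/mol at ωB97M-V/def2-TZVP. The blind forecast of 58.0 kcal/mol for the barrier in electronic energy above the minimum at the reactant end of the path at ωB97M-V/def2-TZVP//B3LYP-D3(BJ)/def2-SVP in the gas phase lies 10.7 kcal/mol under the calculated value.

B: And the balance of the step?

A: The step closes with a reaction energy of -2.4 kcal/mol in electronic energy between the minima at the two ends of the path at ωB97M-V/def2-TZVP//B3LYP-D3(BJ)/def2-SVP in the gas phase.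

B: How many stages does it take?

A: The path runs in one stage.

B: Start with the carbon-carbon bond that is lost.

A: The optimised structures have C9-C6 measuring 1.53 Å at the reactant end of the path and C9-C6 measuring 2.02 Å at the transition state. The forecast of 2.15 Å for C9-C6 is 0.13 Å longer than the calculated value and counts as a hit.

B: Next, the new bond to nitrogen.

A: Here the calculation has N5-C6 measuring 1.36 Å at the product end of the path and N5-C6 measuring 1.56 Å at the transition state. The forecast of 1.95 Å for N5-C6 is 0.39 Å longer than the calculated value.

B: The other breaking bond?

A: Its two structures give C8-N5 measuring 1.46 Å at the reactant end of the path and C8-N5 measuring 1.95 Å at the transition state. Along the path C9-C6 and C8-N5 change together.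

B: Before we go on, what do bond order and charge stand for here?

A: The bond orders are of Wiberg's kind, in the IAO basis and the charges are IAO charges, at B3LYP-D3(BJ)/def2-SVP.

B: What do the charges on the two ends of the ring show?

A: The nitrogen has a charge of -0.25 e on N5 at the reactant end of the path and a charge of -0.14 e on N5 at the transition state. The amino-bearing carbon has a charge of -0.04 e on C9 at the reactant end of the path and a charge of -0.16 e on C9 at the transition state.

B: Now the bonds themselves, at the saddle point.

A: The computed structure carries N5-C6 with a bond order of 0.80, C9-C6 with a bond order of 0.40 and C8-N5 with a bond order of 0.46. The bond order of C8-N5 at the transition state, 0.46, is larger than that of C9-C6, 0.40. The carbon pair of the new double bond stands as C9-C8 with a bond order of 1.29 at the transition state.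

B: How far has each one come?

A: N5-C6 stands at 66% of its change in bond order, C9-C6 stands at 57% of its change in bond order and C8-N5 stands at 54% of its change in bond order. The three forming and breaking bonds have made 59% of their change in bond order on average. The same structure has a synchronicity of 0.94 at the transition state.

B: And the position of the saddle point on the path?

A: The blind forecast that the transition state would be central holds: the saddle point is central.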